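`[H]/[N:5]=[NH+:6]\[CH-:7]C.O=[C:8](O)[NH2:9]`

The ring in which the bonds change has five atoms at the saddle point: C7, C8, N9, N5 and N6. Two new bonds close it on the product side, as C7-C8 forms and N5-N9 forms, and C8-N9 breaks in the same step. The reactants are `[H]/[N:5]=[NH+:6]\[CH-:7]C` and `[NH2:9][C:8](=O)O`. The first is a chain of N5, N6 and C7, with a positive formal charge on N6, a negative formal charge on C7 and a methyl group on C7. In the second, C8 carries a carbonyl oxygen, a hydroxyl group and the amino nitrogen N9. The product `C[CH:7]([NH:6][NH:5][NH2:9])[C:8](=O)O` has an unbranched chain of three nitrogens, N6, N5 and N9, and C7 carries the methyl group, N6 and the acid group built on C8. The amino nitrogen thus passes from C8 to N5, while C8 passes to C7. N6-N5 drops to a single bond.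

The saddle point and the minima on both sides were optimised at B3LYP-D3(BJ)/def2-SVP in the gas phase. The levels B3LYP/def2-SVP, M06-2X/def2-TZVP and ωB97M-V/def2-TZVP are single points on those geometries. What does the dispersion term contribute to the barrier of this step? What does each of the remaining levels do to it? And how high is the barrier at each level? What follows is electronic energy at B3LYP-D3(BJ)/def2-SVP in the gas phase wherever nothing else is named, with each barrier counted from the separated molecules. The dispersion term comes in plainly: at B3LYP-D3(BJ)/def2-SVP, in electronic energy, the D3(BJ) dispersion term lowers the barrier, counted from the separated molecules, by 6.3 kcal/mol. Among the single points, set against B3LYP-D3(BJ)/def2-SVP, M06-2X/def2-TZVP//B3LYP-D3(BJ)/def2-SVP raises the barrier, counted from the separated molecules, by 3.4 kcal/mol, both in electronic energy in the gas phase. For the remaining level, set against B3LYP-D3(BJ)/def2-SVP, ωB97M-V/def2-TZVP//B3LYP-D3(BJ)/def2-SVP moves the barrier, counted from the separated molecules, by 0.9 kcal/mol, which counts as about the same, both in electronic energy in the gas phase. That leaves the heights of the barrier themselves. With the saddle point and the minima on both sides kept as optimised at B3LYP-D3(BJ)/def2-SVP, the barrier in electronic energy above the separated molecules in the gas phase comes to 36.3 kcal/mol at B3LYP-D3(BJ)/def2-SVP, 42.5 kcal/mol at B3LYP/def2-SVP, 39.7 kcal/mol at M06-2X/def2-TZVP and 37.2 kcal/mol at ωB97M-V/def2-TZVP.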